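`C[CH:7](C)[C:8](=O)[NH2:1].[CH2:3]=[CH2:2]`

Two methyl groups sit on C7, and C7 is bonded to the carbonyl carbon C8. C8 also carries the oxygen and the nitrogen N1, and N1 carries the hydrogen H1. The partner is ethylene, with only hydrogens on C2 and C3. The reaction as drawn is `C[CH:7](C)[C:8](=O)[NH2:1].[CH2:3]=[CH2:2]>>C[CH:7](C)[CH2:2][CH3:3].O=[C:8]=[NH:1]`.

Which bonds must change? Reading the two sides against each other, C3-H1 forms and C7-C2 forms, while H1-N1 breaks and C7-C8 breaks. N1-C8 rises to a double bond and C2-C3 drops to a single bond. The reacting atoms make a ring of six atoms at the transition state.

What could be foreseen from these structures alone? The forecaster reasoned that neither partner was activated. It reasoned that C7-C8 was a strong bond to break, and it expected a barrier above typical pericyclic values. The forecaster thought that H1 should move readily over a short distance. It expected C3-H1 to change ahead of C7-C2, the heavier carbon-carbon motion. It expected the path to run in two stages, with hydrogen transfer and then carbon-carbon exchange. The forecaster concluded that the transition state should be late, since the heavy atoms would finish only after the hydrogen had moved.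

Energies and bond orders come next. The level is B3LYP-D3(BJ)/def2-SVP in the gas phase and the energies are given in electronic energy, unless something else is named; a barrier is counted from the complex of the two partners. Bond orders are Wiberg bond orders in the IAO basis. H1, C3, C2 and C7 are the atoms to watch. 2% into the stretch of the path in which the bonds change, the electronic energy at B3LYP-D3(BJ)/def2-SVP in the gas phase stands at 42.8 kcal/mol above the complex of the two partners; C3-H1 is 1.91 Å long (bond order 0.05), C7-C2 is 2.45 Å long (0.04), H1-N1 is 1.01 Å long (0.85), C7-C8 is 1.67 Å long (0.87).

Where on this stretch does the transition state lie? The transition state lies at 36% of the stretch of the path in which the bonds change. The blind forecast that the transition state would be late does not hold: the four forming and breaking bonds have made 53% of their change in bond order at the transition state, on average: by that measure (under 40% early, over 60% late) it is central; where it lies on the way, in per cent of the stretch, is another measure. Between the two forming bonds, C3-H1 is further along than C7-C2 at the transition state.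

How high is the barrier? The calculation gives a barrier in electronic energy above the complex of the two partners at ωB97M-V/def2-TZVP//B3LYP-D3(BJ)/def2-SVP in the gas phase that comes to 94.2 kcal/mol. The path itself carries a barrier in electronic energy above the complex of the two partners at B3LYP-D3(BJ)/def2-SVP in the gas phase that comes to 88.6 kcal/mol. The blind forecast of 70.0 kcal/mol for the barrier in electronic energy above the complex of the two partners at B3LYP-D3(BJ)/def2-SVP in the gas phase came out 18.6 kcal/mol too low.

Do the bonds change in one movement or one after the other? The blind forecast that the path would run in two stages does not hold: along the path the bonds change in one stage. At H1, H1-N1 is half changed at 28% of the stretch of the path in which the bonds change, and C3-H1 is half changed at 31% of that stretch. At C7, C7-C8 is half changed at 41% of that stretch, and C7-C2 is half changed at 43% of that stretch. As for the sequence, the blind forecast that C3-H1 would change before C7-C2 along the path has the numbers leaning its way: they put C3-H1 ahead, though not by enough on every measure for a firm call.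

Now the bonds at C7, C7-C2 and C7-C8, once more. 72% into the stretch of the path in which the bonds change, the electronic energy at B3LYP-D3(BJ)/def2-SVP in the gas phase stands at 64.7 kcal/mol above the complex of the two partners; C3-H1 is 1.10 Å long (bond order 0.89), C7-C2 is 2.01 Å long (0.80), H1-N1 is 1.92 Å long (0.05), C7-C8 is 2.10 Å long (0.17).

The point at 72% of that stretch is not the path's end: its energy stands 74.6 kcal/mol above the minimum at the product end of the path. The whole step has a reaction energy in electronic energy between the minima at the two ends of the path at B3LYP-D3(BJ)/def2-SVP in the gas phase that comes to -9.9 kcal/mol.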